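Start with the groups, read straight off the drawing: `CO[C:5](=[CH2:9])/[CH:6]=[CH:8]/COC/[CH:1]=[CH:3]/C(F)(F)F>>CO[C:5]1=[CH:6][C@@H:8]2COC[C@@H:1]2[C@@H:3](C(F)(F)F)[CH2:9]1`. C5 carries a methoxy group and is bonded to C9, a terminal methylene carbon with two hydrogens. C6 and C8 hold one hydrogen each, as do C1 and C3. C3 carries the trifluoromethyl group. C8 and C1 each carry a methylene group, and one ether oxygen links those two methylene groups, so a chain of three atoms ties the two reacting ends of the molecule to each other.

On the left side there are three carbon-carbon double bonds: C9-C5 and C6-C8, joined through the single bond C5-C6, and C3-C1 at the other end of the chain. Two bonds form, C9-C3 and C8-C1. The new bond C8-C1 closes a five-membered ring of C8, C1, the two methylene carbons and the oxygen. The new bond C9-C3 closes a six-membered ring of C9, C5, C6, C8, C1 and C3. C5-C6 rises to a double bond, and it still has the methoxy group on C5. C9-C5, C6-C8 and C3-C1 each drop to a single bond.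

The step drawn here, read from left to right, is an intramolecular Diels-Alder reaction.

The saddle point and the minima on both sides were optimised at B3LYP-D3(BJ)/def2-SVP in the gas phase. At the saddle point the ring fusion is cis: the two atoms in neither ring, on the carbons of the reacting carbon-carbon bond where the rings meet, are on the same side of that bond. Every other level is a single point on those geometries. How high is the saddle point above the reactant? How far does that number differ from level to level? And what energy separates the two sides of the step?

Convention for these notes: what follows is electronic energy at B3LYP-D3(BJ)/def2-SVP in the gas phase wherever nothing else is named, with each barrier counted from the reactant at its lowest located minimum.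

Now the other levels one at a time, shifts before barriers. For the basis set 6-31G(d), in electronic energy in the gas phase, the change from B3LYP-D3(BJ)/def2-SVP to B3LYP/6-31G(d)//B3LYP-D3(BJ)/def2-SVP raises the barrier, counted from the reactant at its lowest located minimum, by 5.4 kcal/mol (this shift includes the effect of dropping the dispersion correction). For the dispersion term on its own, at B3LYP-D3(BJ)/def2-SVP, in electronic energy, the D3(BJ) dispersion term lowers the barrier, counted from the reactant at its lowest located minimum, by 6.9 kcal/mol. Next in line, in electronic energy in the gas phase, the change from B3LYP-D3(BJ)/def2-SVP to M06-2X/6-311+G(d,p)//B3LYP-D3(BJ)/def2-SVP raises the barrier, counted from the reactant at its lowest located minimum, by 3.8 kcal/mol. And for the remaining level, in electronic energy in the gas phase, the change from B3LYP-D3(BJ)/def2-SVP to ωB97X-D/def2-SVP//B3LYP-D3(BJ)/def2-SVP raises the barrier, counted from the reactant at its lowest located minimum, by 3.9 kcal/mol.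

For the height of the saddle point itself, with the saddle point and the minima on both sides kept as optimised at B3LYP-D3(BJ)/def2-SVP, the barrier in electronic energy above the reactant at its lowest located minimum in the gas phase comes to 23.0 kcal/mol at B3LYP-D3(BJ)/def2-SVP, 28.4 kcal/mol at B3LYP/6-31G(d), 29.9 kcal/mol at B3LYP/def2-SVP, 26.8 kcal/mol at M06-2X/6-311+G(d,p) and 26.9 kcal/mol at ωB97X-D/def2-SVP.

Then the energy between the two ends of the step. The calculation puts the step at a reaction energy of -38.0 kcal/mol in electronic energy between the separate, relaxed molecules of the two sides at B3LYP-D3(BJ)/def2-SVP in the gas phase. In the same order as the barriers, there is a reaction energy of -33.4 kcal/mol in electronic energy between the separate, relaxed molecules of the two sides at B3LYP/6-31G(d)//B3LYP-D3(BJ)/def2-SVP in the gas phase. Next comes a reaction energy of -32.5 kcal/mol in electronic energy between the separate, relaxed molecules of the two sides at B3LYP/def2-SVP//B3LYP-D3(BJ)/def2-SVP in the gas phase. After that stands a reaction energy of -39.4 kcal/mol in electronic energy between the separate, relaxed molecules of the two sides at M06-2X/6-311+G(d,p)//B3LYP-D3(BJ)/def2-SVP in the gas phase. The series closes with a reaction energy of -46.4 kcal/mol in electronic energy between the separate, relaxed molecules of the two sides at ωB97X-D/def2-SVP//B3LYP-D3(BJ)/def2-SVP in the gas phase.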